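How do I read this step from its structures alone, atom by atom?

Take the groups at the reacting atoms as they are drawn: `C[C:1]([CH3:4])=[CH:2][CH-:5][N+:3]#[C:7]c1ccncc1>>C[C:1](=[CH2:4])/[CH:2]=[CH:5]\[N:3]=[CH:7]\c1ccncc1`.

As drawn, from left to right, this step is a [1,6] shift of hydrogen from a methyl group, cis to the dipole on the far carbon of the vinyl group, to the nitrile carbon of a C-vinyl nitrile ylide, giving a 2-azatriene.

The hydrogen that changes place is H4. On the left it sits on C4, one of two methyl groups on C1; the other methyl group carries no label. C7, the carbon that receives H4, bears a pyridine ring, joined through the ring carbon opposite the ring nitrogen, and has no hydrogen on the left side. The molecule on the left carries two formal charges, minus on C5 and plus on N3, and N3 is triple-bonded to C7. The molecule on the right carries no formal charge, and its chain runs through C4, C1, C2, C5, N3 and C7. H4-C7 is the new bond on the product side, and H4-C4 breaks. C4-C1 rises to a double bond, which leaves C4 as a methylene end. C2-C5 rises to a double bond, and C1-C2 drops to a single bond. The drawing of the product has C1 and N3 cis across C2-C5, and it has C5 and the pyridine ring trans across the nitrogen-carbon double bond.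

Both reaction energies are differences between the reactant and the product, each at its lowest located minimum, product side less reactant side; the class is one in which one molecule becomes another; a single level serves throughout, B3LYP-D3(BJ)/def2-SVP in the gas phase, for geometries and harmonic frequencies too; the free energies refer to 298.15 K and to ideal gases at 1 atm each; by the entropy term is meant minus the temperature times the step's change of entropy: plus where entropy falls, minus where it rises. The electronic reaction energy of this step, -24.7 kcal/mol, becomes -21.1 kcal/mol in free energy: the correction amounts to +3.6 kcal/mol. Of this correction +0.7 kcal/mol is zero-point energy and thermal enthalpy and +2.9 kcal/mol the entropy term. Whatever the class, over 17,607 computed steps in which one molecule becomes another, the largest with 26 non-hydrogen atoms, the middle one of the corrections is +0.1 kcal/mol; four in five stay between -1.6 kcal/mol and +3.1 kcal/mol; a step of an unknown class can go by the rule by the count of molecules: its electronic reaction energy alone, with a margin of 3.0 kcal/mol. In this class by itself 166 steps are counted: a median correction of +2.2 kcal/mol, with four in five from +1.3 kcal/mol to +3.2 kcal/mol; the step told here stands over that range. With the class known, add 2.2 kcal/mol to a further step's electronic reaction energy to get the one in free energy, with a margin of 1.0 kcal/mol, which is that range's greatest distance from the median and holds at least four in five of the counted corrections; the margins told here describe the correction's spread, not the reaction energy's accuracy. On this step the rule by the count of molecules adds nothing: -24.7 kcal/mol against -21.1 kcal/mol computed, 3.6 kcal/mol apart, outside the count's margin of 3.0 kcal/mol. With the class's median instead, -24.7 kcal/mol plus 2.2 kcal/mol makes -22.5 kcal/mol, 1.4 kcal/mol away from the computed -21.1 kcal/mol, outside the class's margin of 1.0 kcal/mol; the nearer estimate is the class's.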